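`FC(F)(F)[C:8]([CH:1]=[C:3]=[O:4])=[O:7].C1C[C:5](=[O:6])CCO1>>FC(F)(F)[C:8]1=[CH:1][C:3](=[O:4])[O:6][C:5]2(CCOCC2)[O:7]1`

`C[C:8](=[O:7])[CH:1]=[C:3]=[O:4].C1C[C:5](=[O:6])CCO1>>C[C:8]1=[CH:1][C:3](=[O:4])[O:6][C:5]2(CCOCC2)[O:7]1`

Taken from left to right as drawn, each of the two reactions is a [4+2] cycloaddition of an alpha-oxoketene with a carbonyl compound to a 1,3-dioxin-4-one.

The trifluoromethyl member and the methyl member have the same ketone on the left-hand side, a six-membered ring with one ring oxygen and one carbonyl group. In this ketone the carbonyl carbon C5 carries O6, and two methylene groups lie between C5 and the ring oxygen on each side. The alpha-oxoketene beside it has C3 doubly bonded to both O4 and C1. C1 carries one hydrogen and is singly bonded to C8, a carbonyl carbon that bears O7. The right-hand side of each reaction is one molecule, with a new ring of six members. The atoms of this ring run C8, C1, C3, O6, C5, O7 and back to C8. In both reactions O7-C5 and C3-O6 are the new bonds. C5-O6, O7-C8 and C1-C3 each drop to a single bond, and C8-C1 rises to a double bond. C5 belongs to two rings on the right-hand side, the new ring and the ring of the ketone. The one group that is changed stands on C8: a trifluoromethyl group in the trifluoromethyl member, a methyl group in the methyl member. On both sides of each reaction this group sits directly on C8, an atom whose bonds change. C8 is bonded to O7, one end of the new bond O7-C5.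

Reaction energies are ranked with their signs, the more negative being the lower, and not ranked at 1.0 kcal/mol or less apart; only the level changes; the reaction energies stay electronic and in the gas phase; the same structures, those optimised at B3LYP-D3(BJ)/def2-SVP, are used at both levels; either member's reaction energy is a difference between the separate, relaxed molecules of the two sides: right-hand side less left-hand side.

Taken at B3LYP/def2-SVP, the reaction energy is -25.3 kcal/mol in the trifluoromethyl member's case and -30.9 kcal/mol in the methyl member's; the difference comes to 5.6 kcal/mol, and the lower value belongs to the methyl member.

For the reaction energy at B3LYP-D3(BJ)/def2-SVP the calculation returns -32.8 kcal/mol for the trifluoromethyl member and -37.9 kcal/mol for the methyl member, so that the methyl member lies 5.1 kcal/mol lower.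

On paper, the methyl member's reaction forwards and the trifluoromethyl member's backwards add up to an exchange, whose energy is the methyl member's reaction energy less the trifluoromethyl member's.

On going from B3LYP/def2-SVP to B3LYP-D3(BJ)/def2-SVP the reaction energy of the trifluoromethyl member shifts by -7.5 kcal/mol, the one of the methyl member by -7.0 kcal/mol; that takes the difference from -5.6 kcal/mol to -5.1 kcal/mol: a change of 0.5 kcal/mol.

In this class, where 828 pairs of 470 reactions are counted, a reaction energy shifts by 5.6 kcal/mol in the median, a difference by 0.5 kcal/mol (sizes only); eight in ten differences change by 1.1 kcal/mol at most; 572 pairs can be ranked at B3LYP/def2-SVP, and at B3LYP-D3(BJ)/def2-SVP the ranking is unchanged in 503, reversed in 1 and lost, as too close, in 68; this pair is one of the pairs counted for the class.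

Given a further pair from this class, estimate the difference at B3LYP-D3(BJ)/def2-SVP by the one at B3LYP/def2-SVP; eight times out of ten the two lie within 1.1 kcal/mol; the ranking is kept in 503 of 572 ranked pairs; a difference changes by 0.5 kcal/mol in the median, a reaction energy on its own shifts by 5.6 kcal/mol: at least twice as much; whether either level is right in itself, these counts do not say.

In this pair the difference changes by 0.5 kcal/mol, within the rule's 1.1 kcal/mol; and the methyl member keeps the lower reaction energy from B3LYP/def2-SVP to B3LYP-D3(BJ)/def2-SVP.

How often such an estimate holds was counted on some computed cases of the class; for further cases it may hold less often.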